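In `C[O:7][C@@H:2](O)[C@@H:4]1C[O:6]1>>C[O:7][C@@H:4]1C[O:6][C@@H:2]1O`, read as drawn, C2 bears a hydrogen, a hydroxyl group and a methoxy group attached through O7, and its neighbour C4 is a member of a three-membered ring. The steps classed with this one are steps that start from one molecule, taken from two public data sets and computed anew; they share one pattern of bonds with it: two carbon-oxygen bonds form and two carbon-oxygen bonds break. The class takes in which changing bonds share an atom and leaves out all else in a structure; in size the members go up to 9 non-hydrogen atoms. The reactant `C[O:7][C@@H:2](O)[C@@H:4]1C[O:6]1` carries no formal charge, and C2 and C4 are each drawn with a defined configuration. Its three-membered ring is an epoxide made up of C4, a methylene carbon and O6, and C4 bears one hydrogen and is bonded directly to C2. The changes all fall on the two carbons C2 and C4 and the two oxygens O6 and O7. C2-O7 breaks, which takes the methoxy group off C2. C4-O6 breaks, which opens the epoxide at C4. C2-O6 forms and C4-O7 forms. At the saddle point the reacting atoms C2, O7, C4 and O6 form a ring of four atoms. The product `C[O:7][C@@H:4]1C[O:6][C@@H:2]1O` contains a new four-membered ring of C2, C4, the methylene carbon and O6. In it C4 bears the methoxy group through O7, and C2 bears O6 beside its hydroxyl group. Gas phase, electronic energies, barriers from the minimum at the reactant end of the path; the geometries come from B3LYP-D3(BJ)/def2-SVP. From M06-2X/def2-TZVP to ωB97M-V/def2-TZVP this step's barrier goes from 82.0 kcal/mol to 75.6 kcal/mol: by -6.4 kcal/mol. In its class, 127 steps computed alike, the same change comes to -5.4 kcal/mol in the median and to between -6.3 kcal/mol and -3.8 kcal/mol in eight of ten: this step lies under the lower end of that span. What carries over to a next step computed alike is the barrier at M06-2X/def2-TZVP plus the class's median, with an allowance of 1.6 kcal/mol, as an estimate of the barrier at ωB97M-V/def2-TZVP: in the class itself that held for eight of ten or more of the steps. If nothing is added, this step's barrier at M06-2X/def2-TZVP is 6.4 kcal/mol off the one at ωB97M-V/def2-TZVP; once the median is added the distance is 1.0 kcal/mol (the sum: 76.6 kcal/mol): within the allowance; that allowance is the span's longer side from the median: a step can lie beyond the end nearer the median and within the allowance. The 127 steps counted include this step.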